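Start with the ring of six atoms where the bonds change at the transition state, and read it off the reaction as drawn: `CO[B:8](OC)[CH2:6]/[CH:4]=[CH:5]/Cl.FC(F)[CH:9]=[O:3]>>CO[B:8](OC)[O:3][C@@H:9](C(F)F)[C@@H:5](Cl)[CH:4]=[CH2:6]`. Which atoms are they? Go round with me: B8, C6, C4, C5, C9, O3, and back to B8. At the transition state this ring has the shape of a boat.

What do you have on the left? One reactant is `CO[B:8]([CH2:6]/[CH:4]=[CH:5]/Cl)OC`: B8 bears two methoxy groups and the methylene carbon C6, C6 is joined to C4, and C4 has a double bond to C5, the carbon with the chlorine. The other reactant is the aldehyde `[O:3]=[CH:9]C(F)F`: C9 has a double bond to O3 and bears a difluoromethyl group.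

And on the right? The single product is `[CH2:6]=[CH:4][C@H:5](Cl)[C@@H:9]([O:3][B:8](OC)OC)C(F)F`. B8 now holds three oxygens, the two methoxy oxygens and O3. C9 bears O3, a hydrogen, the difluoromethyl group and C5. C5 bears the chlorine, a hydrogen and C4, and the double bond now stands between C4 and C6, at the end of the chain.

Which bonds must change? Walk round the ring and you find that each link changes in the same step: C6-B8 breaks, C4-C6 rises to a double bond, C5-C4 drops to a single bond, C5-C9 forms, O3-C9 drops to a single bond, and B8-O3 forms. Count the bonds at boron: three in the reactant and three in the product, with O3 in the place of C6.

Where does the chain end up? C5 is the end of the chain away from B8, so the chain joins the aldehyde carbon at that end. What stays untouched? The two methoxy groups, the chlorine and the difluoromethyl group all come through as drawn. C5 and C9 each carry four different groups in the product, so the step makes two stereocentres.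

No structure was relaxed in a solvent: each number there rests on single points at the gas-phase geometries and is set against the gas phase; energies are electronic, at B3LYP-D3(BJ)/def2-SVP, the barrier counted from the complex of the two partners; 0.5 kcal/mol or less counts as about the same. The calculation gives this step a barrier of 14.0 kcal/mol in the gas phase. In acetonitrile the conductor-like model lowers the barrier by 0.3 kcal/mol and SMD lowers it by 0.1 kcal/mol: both count as about the same as in the gas phase. In toluene the conductor-like model lowers the barrier by 0.1 kcal/mol and SMD raises it by 0.3 kcal/mol: both count as about the same as in the gas phase. Acetonitrile and toluene leave the barrier about where the other does, 0.2 kcal/mol apart, both in the conductor-like model. Charges are IAO charges. The labelled atoms are, as drawn, B8, O3, C4, C5, C6 and C9: at them C5-C9 and B8-O3 form, C6-B8 breaks, C4-C6 rises to a double bond, and C5-C4 and O3-C9 each drop to a single bond. Signs aside, the labelled atoms bear 0.21 e less charge at the transition state than at the reactant end of the path. Of every 100 steps computed alike whose labelled atoms bear over 0.10 e less charge, signs aside, at the transition state, acetonitrile in the conductor-like model lowers the barrier in 31, leaves it about the same in 36 and raises it in 33: this step is one of the 36 with about the same barrier; in SMD acetonitrile leaves this step's barrier about the same.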